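Notes to self, going round the ring atom by atom. In the sultine `O=[S@@:5]1[CH2:8][C:6](Cl)=[CH:7][CH2:1][O:2]1` the ring has six members: S5, C8, C6, C7, C1 and O2. S5 carries a doubly bonded oxygen that has no label, and it is tied to the methylene carbon C8 on one side and to the ring oxygen O2 on the other. C8 bears two hydrogens and no other group. C6, the neighbour of C8, bears the chlorine, which is the one substituent on the carbon part of the ring. C6 is doubly bonded to C7, and C7 bears one hydrogen. C1 is another methylene carbon, between C7 and O2. S5 is drawn with a defined configuration.

The whole step as drawn: `O=[S@@:5]1[CH2:8][C:6](Cl)=[CH:7][CH2:1][O:2]1>>O=[S:5]=[O:2].Cl[C:6](=[CH2:8])[CH:7]=[CH2:1]`.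

As drawn, from left to right, this step is a retro-hetero-Diels-Alder loss of sulfur dioxide from a sultine to a diene.

Now the bookkeeping. Two bonds break: C8-S5 and C1-O2. C8 is bonded to sulfur and C1 to oxygen, so one broken link is carbon-sulfur and the other is carbon-oxygen. No new bond forms between atoms that were unconnected in the ring; the other four changes are changes of order between neighbours. C8-C6 rises to a double bond. C7-C1 rises to a double bond. C6-C7 drops to a single bond, so the one carbon-carbon double bond of the ring is replaced by two others. O2-S5 rises to a double bond. The bond from S5 to the unlabelled oxygen is a double bond on both sides of the arrow.

That leaves two molecules. One is sulfur dioxide `O=[S:5]=[O:2]`, made of S5, O2 and the unlabelled oxygen. The other is the diene `[CH2:1]=[CH:7][C:6](=[CH2:8])Cl`, a chain running C8, C6, C7, C1. Its two ends, C8 and C1, are methylene ends, and the chlorine stays on the inner carbon C6. Neither product has a stereocentre. As for neighbours, the carbon next to C8 carries chlorine, and the carbon next to C1 carries hydrogen. At the saddle point the reacting atoms form a ring of six atoms, and the shape is endo.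

A bond's progress is the share made of its change in Wiberg bond order from end to end of the path; the energies, electronic, in the gas phase, at B3LYP-D3(BJ)/def2-SVP, count from the minimum at the reactant end of the path.

21.3 kcal/mol is the barrier, +9.5 kcal/mol the reaction energy.

The saddle point in numbers: C8-S5 2.26 Å (bond order 0.42) and C1-O2 1.97 Å (bond order 0.40).

On the mean the two breaking bonds have come 56% of their way at the saddle point; the 63 steps of its class computed alike show a median of 56%, eight of ten between 52% and 57%: this step lies at that median.

Of these steps the half with a reaction energy of +7.4 kcal/mol or under has its saddle points at a median of 54%, the other half at 56%: in this class the bonds have come less far at the saddle points of the less uphill steps; this step is of the more uphill half.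

Three classes, computed alike and ordered by their median reaction energies, each with that median and, behind it, the median of how far the bonds have come at its saddle points: 153 steps of the kind a 1,3-dipolar cycloaddition of an azide to an alkyne: -66.5 kcal/mol, 22%; 75 steps of the kind a transfer of two hydrogens from formic acid to an imine, drawn as one step: -19.4 kcal/mol, 50%; this step's own class, 63 steps: +7.4 kcal/mol, 56%.

Eight of ten or more of the steps of this step's class keep within 4 points of its median; allow for as much on a next step of the class; less far the less uphill that next step is.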